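The forecaster pictured a single open chain with two conjugated double bonds toward one end and a lone terminal double bond at the other. As drawn, the step reads `N#CC/[CH:2]=[CH:3]/[CH:5]=[CH:4]/CCC[CH:8]=[CH2:7]>>N#CC[C@@H:2]1[CH2:7][C@@H:8]2CCC[C@@H:4]2[CH:5]=[CH:3]1`. As drawn, from left to right, this step is an intramolecular Diels-Alder reaction. The diene runs from C2 through C3 and C5 to C4, and C2 carries the cyanomethyl group. The dienophile is the terminal pair C8 and C7, and three methylene groups link C8 back to C4. Two bonds form, C4-C8 and C2-C7. C4 and C2, the two ends of the diene, are the carbons that take up the new bonds, with C8 and C7 as their partners. C5-C3 rises to a double bond, while C4-C5, C3-C2 and C8-C7 each drop to a single bond. The product holds a six-membered ring with one double bond, fused to a five-membered ring. The cyano group sits on the carbon attached to C2, and none of its bonds changes.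

The forecaster judged that neither partner was electronically activated. It reasoned that the cyano group could only weakly perturb the diene from one saturated carbon away. The barrier should then be that of an essentially unactivated cycloaddition. The tether should relieve it somewhat, and bending the three-carbon chain into the forming small ring should take part of that relief back. The forecaster reasoned that C4-C8 should be the shorter of the two forming bonds and the further advanced, since it closes the small ring and joins two internal, comparably substituted carbons. C2-C7 should be the longer one, since it joins the terminal C7 to C2 and the tether should pull C7 farther away. The diene and dienophile bonds should be only partly rearranged, and the transition state should therefore be central, neither clearly early nor late.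

The height of the climb needs its terms stated: here the level is ωB97M-V/def2-TZVP//B3LYP-D3(BJ)/def2-SVP in the gas phase, energies are told in electronic energy and a barrier is measured from the minimum at the reactant end of the path, save where something else is named. With the saddle point and the minima on both sides kept as optimised at B3LYP-D3(BJ)/def2-SVP, the barrier in electronic energy above the minimum at the reactant end of the path in the gas phase comes to 18.9 kcal/mol at B3LYP-D3(BJ)/def2-SVP, 22.2 kcal/mol at M06-2X/6-311+G(d,p), 23.2 kcal/mol at M06-2X/def2-TZVP, 23.0 kcal/mol at ωB97X-D/def2-SVP and 23.7 kcal/mol at ωB97M-V/def2-TZVP. The blind forecast of 27.0 kcal/mol for the barrier in electronic energy above the minimum at the reactant end of the path at ωB97M-V/def2-TZVP//B3LYP-D3(BJ)/def2-SVP in the gas phase turned out 3.3 kcal/mol too high. Over the whole step the calculation arrives at a reaction energy of -41.6 kcal/mol in electronic energy between the minima at the two ends of the path at ωB97M-V/def2-TZVP//B3LYP-D3(BJ)/def2-SVP in the gas phase. The saddle point itself carries a single imaginary frequency of 491i cm-1, and the path runs in one stage.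

The next question is how long the two new bonds are at that point. The optimised structure has C4-C8 at 2.31 Å at the transition state. The forecast of 2.14 Å for C4-C8 turned out 0.17 Å too short. The finished ring has C4-C8 at 1.55 Å at the product end of the path. The other forming bond appears as C2-C7 at 2.19 Å at the transition state. The forecast of 2.32 Å for C2-C7 turned out 0.13 Å too long, which counts as a hit. Its finished form has C2-C7 at 1.53 Å at the product end of the path.

Bond orders come next, and charges are IAO charges and bond orders are Wiberg bond orders in the IAO basis, at B3LYP-D3(BJ)/def2-SVP. Across the forming pair, the bond order of C4-C8 at the transition state, 0.32, is smaller than that of C2-C7, 0.39. The old diene skeleton shows a bond order of 1.39 for C5-C3 at the transition state, a bond order of 1.49 for C4-C5 and a bond order of 1.45 for C3-C2. The alkene end contributes a bond order of 1.52 for C8-C7. The reaction coordinate involves both new bonds: C4-C8 makes up 45% of the stretching of the two forming bonds in the imaginary mode, and C2-C7 makes up 55% of the stretching of the two forming bonds in the imaginary mode.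

How far have the bonds come by this point? C4-C8 has covered 33% of the way to its product bond order at the transition state, and C2-C7 has covered 39% of the way to its product bond order. The forecast that C4-C8 would be the shorter and further advanced of the two does not hold. The two forming bonds have made 36% of their change in bond order on average. The blind forecast that the transition state would be central does not hold: the transition state is early.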